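To get from one side to the other of `CC(C)S(=O)(=O)[N:5]=[S@:8](C)[CH2:6][CH3:1]>>[CH2:1]=[CH2:6].CC(C)S(=O)(=O)[NH:5][S:8]C`, you have to make H1-N5 and break H1-C1 and C6-S8. As drawn, from left to right, this step is a syn elimination of a sulfilimine over five centres, the nitrogen taking the beta hydrogen, giving an alkene and a sulfenamide.

What do you have on the left? One molecule, `[CH3:1][CH2:6][S@@:8](C)=[N:5]S(=O)(=O)C(C)C`. Its sulfur, S8, carries an ethyl group through C6, and C1 is the methyl end of that ethyl group, with H1 as one of its three hydrogens. S8 is drawn as a stereocentre, and it also bears a methyl group. The nitrogen, N5, bears an isopropylsulfonyl group and no hydrogen, and its link to the sulfur is drawn double. Mind the two sulfurs: S8 is the reacting one, and the sulfur of the sulfonyl group has no label.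

And on the right? Two molecules. The first is ethene, `[CH2:1]=[CH2:6]`, built from C1 and C6: C1-C6 rises to a double bond, and each of these carbons is a methylene end. The second is the sulfenamide, `C[S:8][NH:5]S(=O)(=O)C(C)C`, whose nitrogen carries H1. Its nitrogen-sulfur link is drawn single, and the drawing marks no stereocentre at S8. All three species are drawn without formal charges.

The two reaction energies told here are taken between the separate, relaxed molecules of the two sides, as the product side's energy less the reactant side's; a single level serves throughout, B3LYP-D3(BJ)/def2-SVP in the gas phase, for geometries and harmonic frequencies too; throughout this class one molecule becomes two. This step's reaction energy is 2.9 kcal/mol in electronic energy and -0.2 kcal/mol with zero-point energy: a correction of -3.1 kcal/mol. Splitting one molecule into two turns some vibrations into free motion; each vibration holds zero-point energy even at absolute zero, and the product side carries less of that energy. Over 8,144 computed steps of every class in which one molecule becomes two (up to 24 non-hydrogen atoms), the median correction is -3.8 kcal/mol, four in five from -5.0 kcal/mol to -2.4 kcal/mol; where no class is known, take 3.8 kcal/mol off the electronic reaction energy and keep a margin of 1.4 kcal/mol. Counting this class alone, 39 steps give a median correction of -2.9 kcal/mol, four in five between -3.1 kcal/mol and -2.3 kcal/mol; this step's own correction lies at the lower end of that range. The finer rule puts the reaction energy with zero-point energy of a further step of the class at its electronic reaction energy less 2.9 kcal/mol, margin 0.6 kcal/mol, that range's farthest reach from its median; what the margin covers is the correction's spread, not the error of a reaction energy. Worked on this step, the rule by the count of molecules gives -0.9 kcal/mol; computed: -0.2 kcal/mol; 0.7 kcal/mol apart, inside the count's margin of 1.4 kcal/mol. The class's rule yields 2.9 kcal/mol less 2.9 kcal/mol, that is 0.0 kcal/mol, and leaves 0.2 kcal/mol to the computed -0.2 kcal/mol: inside the class's margin of 0.6 kcal/mol; on this step the class's rule is the closer of the two.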